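What can I say about this barrier before anything is computed for this molecule? I start with the drawings and go one step at a time.

The reactant is `Cc1c(O)c[nH]c1N`, with labels `C[c:8]1[c:3](O)[cH:4][nH][c:2]1N`. It is a single ring of five atoms, four carbons and one nitrogen. C8 bears a methyl group. C3 bears a hydroxyl group. C4 bears a hydrogen. C2 bears an amino group. The ring nitrogen sits between C4 and C2.

The product is `C[C:8]1=[C:3](O)[CH:4]2N[C:2]12N`. What is new in it? C2 and C4 are now joined. In the reactant these two carbons both flank the ring nitrogen, so the new bond closes a small ring of C2, C4 and that nitrogen. On the other side, C2, C8, C3 and C4 make up a ring of four carbons. One ring has turned into two fused rings.

I go through the bonds. C2-C4 forms. C3-C4 drops to a single bond. C3-C8 rises to a double bond. C2-C8 drops to a single bond. Nothing breaks. One molecule goes in, one comes out.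

Is there a group of relatives to lean on?

What makes these reactions one class: C2-C4 forms, and C3-C4 and C3-C8 and C2-C8 change their bond order; one reactant molecule; the RGD1 data set, computed anew at B3LYP-D3(BJ)/def2-SVP. Nothing else is shared by rule. The numbers of the class are counted over the 37 reactions of this class from the RGD1 data set that we have computed anew, each with a path of our own that joins its two ends.

Good. I take the geometry before the energies. The bond to ask about is C2-C4, the one new bond. How close do the two carbons stand at the saddle points of the relatives? The collected saddle points show a 10th-percentile C2-C4 length of 1.85 Å at the transition states of the class. What does that say for my molecule? For the length, the class card's estimate of 1.88 Å for C2-C4 at the transition state, made without this reaction, came out 0.01 Å too short. The optimised saddle point of this reaction has C2-C4 at 1.89 Å at the transition state. Where on the path does it sit? According to the calculation, this is an early transition state.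

Now the energies. I fix the convention once: the level is ωB97M-V/def2-TZVP//B3LYP-D3(BJ)/def2-SVP in the gas phase and the energies are given in electronic energy, unless something else is named; a barrier is counted from the minimum at the reactant end of the path.

How high do the relatives stand? The anchor is a median barrier of the class of 84.2 kcal/mol in electronic energy above the minimum at the reactant end of the path. How wide is the spread around it? At one end I find a 10th-percentile barrier of the class of 80.1 kcal/mol. At the other end stands a 90th-percentile barrier of the class of 96.4 kcal/mol. And the energy change from end to end? The collection has a median reaction energy of the class of 66.3 kcal/mol in electronic energy.

A median is a number of the collection. How well does it serve as a forecast for a single molecule? Tested on its own collection, the card shows a mean absolute error of 6.6 kcal/mol for the card's own estimate of the barrier in electronic energy (the median of the other members), each member left out in turn. Counted another way, for 16% of the members the left-out estimate lies within two kcal/mol of the calculated barrier.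

Then my own case. Here the class card's estimate of 83.6 kcal/mol for the barrier in electronic energy above the minimum at the reactant end of the path at ωB97M-V/def2-TZVP//B3LYP-D3(BJ)/def2-SVP in the gas phase, made without this reaction, came out 0.6 kcal/mol too low.

That number was a forecast and nothing else. What does the calculation on the molecule itself give? From end to end, the path of this reaction has a reaction energy of 66.1 kcal/mol in electronic energy between the minima at the two ends of the path at ωB97M-V/def2-TZVP//B3LYP-D3(BJ)/def2-SVP in the gas phase. For the climb to the saddle point, the result is a barrier of 84.2 kcal/mol in electronic energy above the minimum at the reactant end of the path at ωB97M-V/def2-TZVP//B3LYP-D3(BJ)/def2-SVP in the gas phase.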